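Start with the drawing and see what sits on each reacting atom: `COC(=O)[C:8]#[N+:9][N-:4]C.C[C:2]#[C:5]C1OCCO1>>COC(=O)[c:8]1[n:9][n:4](C)[c:2](C)[c:5]1C1OCCO1`. On the left, C8 carries the methyl ester group and is joined to N9. N9 has the formal plus charge and N4, next to it, has the formal minus charge and a methyl group. In the alkyne, C2 carries a methyl group and C5 carries a ring with two oxygen atoms, and neither alkyne carbon bears a hydrogen. C8-C5 and N4-C2 are the two new bonds, and nothing leaves. The product ring holds C8, N9, N4, C2 and C5, with the ester group on C8, methyl groups on N4 and C2, and the oxygen ring on C5.

As drawn, from left to right, this step is a 1,3-dipolar cycloaddition of a nitrile imine to an alkyne.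

When I read a computed barrier, I want to know what kind of number it is. How high is the climb from the complex of the two partners to the saddle point? How far does that number move when it is quoted as enthalpy or free energy, and how far when the same geometries go to another level? And where does the step end?

One convention first: what follows is electronic energy at ωB97M-V/def2-TZVP on geometries from B3LYP-D3(BJ)/def2-SVP in the gas phase, with each barrier counted from the complex of the two partners, wherever nothing else is named. The calculation gives a barrier of 14.1 kcal/mol at ωB97M-V/def2-TZVP//B3LYP-D3(BJ)/def2-SVP in the gas phase, in electronic energy, above the complex of the two partners. Zero-point energy comes in next, with a barrier of 13.9 kcal/mol at ωB97M-V/def2-TZVP//B3LYP-D3(BJ)/def2-SVP in the gas phase, in electronic energy with zero-point energy, above the complex of the two partners. Enthalpy brings a barrier of 13.1 kcal/mol at ωB97M-V/def2-TZVP//B3LYP-D3(BJ)/def2-SVP in the gas phase, in enthalpy, above the complex of the two partners. The free energy stands at a barrier of 16.4 kcal/mol at ωB97M-V/def2-TZVP//B3LYP-D3(BJ)/def2-SVP in the gas phase, in free energy (harmonic, 1 atm), above the complex of the two partners. A different handling of the low modes gives a barrier of 15.3 kcal/mol at ωB97M-V/def2-TZVP//B3LYP-D3(BJ)/def2-SVP in the gas phase, in free energy (low modes after Grimme, 1 atm), above the complex of the two partners.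

A standard state fixes the concentration of each dissolved species to which a free energy refers. Changing it gives a barrier of 16.4 kcal/mol at ωB97M-V/def2-TZVP//B3LYP-D3(BJ)/def2-SVP in the gas phase, in free energy (harmonic, 1 M), above the complex of the two partners. The same change with the low modes handled as before gives a barrier of 15.3 kcal/mol at ωB97M-V/def2-TZVP//B3LYP-D3(BJ)/def2-SVP in the gas phase, in free energy (low modes after Grimme, 1 M), above the complex of the two partners.

Now keep the structures and change the method. On the geometries optimised at B3LYP-D3(BJ)/def2-SVP, the saddle point's and those of the minima on both sides, the barrier in electronic energy above the complex of the two partners in the gas phase comes to 12.5 kcal/mol at B3LYP-D3(BJ)/def2-SVP, 12.9 kcal/mol at M06-2X/6-31G(d), 14.7 kcal/mol at ωB97X-D/6-311+G(d,p), 14.5 kcal/mol at ωB97X-D/def2-SVP and 14.1 kcal/mol at ωB97M-V/def2-TZVP. Set against the level of the geometries themselves, from B3LYP-D3(BJ)/def2-SVP to M06-2X/6-31G(d)//B3LYP-D3(BJ)/def2-SVP the barrier, counted from the complex of the two partners, moves by 0.4 kcal/mol: the two values count as about the same; both barriers are in electronic energy in the gas phase. Next, from B3LYP-D3(BJ)/def2-SVP to ωB97X-D/def2-SVP//B3LYP-D3(BJ)/def2-SVP the barrier, counted from the complex of the two partners, rises by 2.0 kcal/mol; both barriers are in electronic energy in the gas phase. Then, from B3LYP-D3(BJ)/def2-SVP to ωB97X-D/6-311+G(d,p)//B3LYP-D3(BJ)/def2-SVP the barrier, counted from the complex of the two partners, rises by 2.2 kcal/mol; both barriers are in electronic energy in the gas phase.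

The path ends with a -103.3 kcal/mol reaction energy at B3LYP-D3(BJ)/def2-SVP in the gas phase, in electronic energy, between the minima at the two ends of the path. The step has a -107.9 kcal/mol reaction energy at ωB97M-V/def2-TZVP//B3LYP-D3(BJ)/def2-SVP in the gas phase, in electronic energy, between the minima at the two ends of the path.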